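On seeing `O=C(C(F)(F)F)[C:5]([CH:6]=[C:3]=[O:2])=[O:1].[CH2:4]=[O:8]>>O=C(C(F)(F)F)[C:5]1=[CH:6][C:3](=[O:2])[O:8][CH2:4][O:1]1`, the forecaster thought that the central ketene carbon C3 should be the strongly electrophilic centre. The step drawn here, read from left to right, is a [4+2] cycloaddition of an alpha-oxoketene with a carbonyl compound to a 1,3-dioxin-4-one. Partner A is `[O:2]=[C:3]=[CH:6][C:5](=[O:1])C(=O)C(F)(F)F`, which bears O1, O2, C3, C5 and C6, and partner B is `[CH2:4]=[O:8]`, which bears C4 and O8. Two bonds form: O1-C4 and C3-O8. The drawn product holds a six-membered ring. O1-C5, C6-C3 and C4-O8 each drop to a single bond, and C5-C6 rises to a double bond. The trifluoroacetyl group stands on C5 in both structures.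

What has to be known? How long is each new bond at the saddle point, where on the path does that point lie, and how high is the climb?

The forecaster reasoned that O8 would act as the nucleophilic end of partner B. The trifluoroacetyl group was thought to pull electron density out of the conjugated system. That pull should make C3 still more electron-poor. It should also make O1 a poorer donor toward C4. The forecaster concluded that C3-O8 would form well ahead of O1-C4. It expected C3-O8 to be fairly short at the saddle point, and it expected O1-C4 to stay long. The forecaster argued that two strong new bonds and a stable cyclic product should make the step release much free energy, and that the saddle point should therefore lie early. The forecaster judged that the barrier would reflect the ready trapping of such ketenes by carbonyl partners.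

Now the test of each item. The optimised saddle point has a single imaginary frequency of 163i cm-1, and along the path the bonds change in one stage. O1-C4 makes up 30% of the stretching of the two forming bonds in the imaginary mode, and C3-O8 makes up 70% of the stretching of the two forming bonds in the imaginary mode.

What of the bond to the ketene carbon? The saddle point has a C3-O8 distance of 2.09 Å at the transition state. For that distance, the forecast of 1.75 Å for C3-O8 is 0.34 Å shorter than the calculated value. The closed ring has a C3-O8 distance of 1.38 Å at the product end of the path.

Then the other new bond, where the calculation has an O1-C4 distance of 2.21 Å at the transition state. The forecast of 2.30 Å for O1-C4 is 0.09 Å longer than the calculated value and counts as a hit. In the finished molecule comes an O1-C4 distance of 1.42 Å at the product end of the path.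

A distance needs a second measure beside it, and here by bond order is meant the Wiberg bond order in the IAO basis, by charge the IAO charge, at B3LYP-D3(BJ)/def2-SVP. The saddle point carries O1-C4 with a bond order of 0.16 at the transition state and C3-O8 with a bond order of 0.21. O1-C4 has covered 15% of the way to its product bond order, and C3-O8 has covered 20% of the way to its product bond order. The two forming bonds have made 17% of their change in bond order on average, with a synchronicity of 0.85 at the transition state. The chain of partner A shows C5-C6 with a bond order of 1.23 at the transition state, C6-C3 with a bond order of 1.43 and O1-C5 with a bond order of 1.63. Where, then, does the saddle point lie on the path? The blind forecast that the transition state would be early holds: the saddle point is early.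

Energies come next, and their convention has to be fixed: unless something else is named, an energy here is a free energy (harmonic, 1 M) at ωB97X-D/def2-TZVP on geometries from B3LYP-D3(BJ)/def2-SVP in the gas phase, and a barrier is counted from the complex of the two partners. Which pair of frontier orbitals stands closest? The gap from the HOMO of partner A to the LUMO of partner B at B3LYP-D3(BJ)/def2-SVP, 6.4 eV, is larger than the gap from the HOMO of partner B to the LUMO of partner A at B3LYP-D3(BJ)/def2-SVP, 4.0 eV.

What does deforming the two molecules cost on the way to the saddle point? The electronic distortion energy of partner A at B3LYP-D3(BJ)/def2-SVP in the gas phase, 12.0 kcal/mol, is larger than that of partner B, 1.1 kcal/mol. Against that cost stands an electronic interaction energy of -14.6 kcal/mol between the two distorted partners at the transition state at B3LYP-D3(BJ)/def2-SVP in the gas phase.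

How much does the whole step release? For the step as drawn the calculation has a -18.6 kcal/mol reaction energy in free energy (harmonic, 1 M) between the minima at the two ends of the path at ωB97X-D/def2-TZVP//B3LYP-D3(BJ)/def2-SVP in the gas phase.

That leaves the climb. How high is it? The step has a 12.1 kcal/mol barrier in free energy (harmonic, 1 M) above the complex of the two partners at ωB97X-D/def2-TZVP//B3LYP-D3(BJ)/def2-SVP in the gas phase. The blind forecast of 16.0 kcal/mol for the barrier in free energy (harmonic, 1 M) above the complex of the two partners at ωB97X-D/def2-TZVP//B3LYP-D3(BJ)/def2-SVP in the gas phase lies 3.9 kcal/mol over the calculated value.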